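`[RhH2+:6]<-1<-2(<-[CH2:4]=[CH:1]2CN2C(=O)CS/C2=N\N=C\c2cc3[n+]([O-])cc[n+](c3cc2)[O-])(<-[OH]C)<-[P:5](C)(C)CCC[P:3]1(C)C`

The organic partner is an allyl group on the ring nitrogen of a five-membered thiazolidinone, and its terminal alkene, C1-C4, sits side-on on Rh6. The far end of the molecule, well away from the metal, is a chain of two linked nitrogens running from the ring carbon between sulfur and nitrogen to a quinoxaline with an oxide on each ring nitrogen. Here is the step: `[RhH2+:6]<-1<-2(<-[CH2:4]=[CH:1]2CN2C(=O)CS/C2=N\N=C\c2cc3[n+]([O-])cc[n+](c3cc2)[O-])(<-[OH]C)<-[P:5](C)(C)CCC[P:3]1(C)C>>[RhH+:6]<-1(<-[OH]C)([C@H:1]([CH3:4])CN2C(=O)CS/C2=N\N=C\c2ccc3c([n+]([O-])cc[n+]3[O-])c2)<-[P:3](C)(C)CCC[P:5]1(C)C`. As drawn, the step is an insertion of an alkene into one rhodium-hydrogen bond of a cationic dihydride. At the start Rh6 carries bis(dimethylphosphino)propane and methanol. A second hydrogen also sits on Rh6, without a label, and stays there. The structures and energies were taken from OrbMol v2, a neural network potential. The complex bears a single positive charge, and no counterion was included.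

Now the moving atoms. C4-H6 forms while Rh6-H6 and Rh6-C4 turn into an agostic contact. In the end drawing, Rh6 sits on C1, and C4 has become a methyl group.

The drawing leaves some things open. Does the alkene have to turn on the metal before H6 can get to C4? The alkene starts lined up with the bond from Rh6 to H6, so no turn is in the barrier. Does the metal lose H6 and C4 completely? At the end H6 and C4 are held by Rh6 in an agostic contact that is not drawn. Were other arrangements around Rh6 tried? Forms with the ligands rearranged were not computed.

Next, the shape at the three points. How far has H6 left Rh6 at the crossing? Rh6-H6 is 1.58 Å before the step, 1.62 Å at the transition state and 1.86 Å after the step. Does the metal keep its grip on C4? Rh6-C4 runs from 2.26 Å before the step to 2.25 Å at the saddle point and to 2.33 Å after the step. Before the step the angle Rh6-H6-C4 is 72°, at the saddle point about 90°, after the step 97°. What happens to the alkene itself? C1-C4 runs from 1.38 Å before the step to 1.42 Å at the saddle point and to 1.50 Å after the step. Rh6-C1 is 2.15 Å at the saddle and 2.06 Å after the step. After the step C4-H6 stands at 1.19 Å. No length is given for C4-H6 at the saddle point, where the method is less sure. How do the two phosphorus atoms respond? Rh6-P5 passes from 2.36 Å before the step to 2.32 Å in the transition state and to 2.23 Å after the step. Rh6-P3 moves from 2.27 Å before the step to 2.30 Å at the saddle and to 2.35 Å after the step.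

Energies last. How much does the crossing cost, and which end sits downhill? OrbMol v2 was fitted to ωB97M-V/def2-TZVPD, and a small network trained at that level on similar steps corrected the electronic energies. Zero-point energy is not part of the electronic energies, while a hydrogen moves in this step. The measure is gas-phase electronic energy, from the first minimum. Getting across takes a 3.1 kcal/mol barrier. The barrier belongs to one initial conformer. The end lies 2.5 kcal/mol below the start. This is one step of the cycle, from a complex taken as formed.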